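`C[Si](C)(C)[C:5]1=[C:9](Cl)[CH2:6][N:1]=[N:7][CH2:3]1>>C[Si](C)(C)[C:5]([C:9](Cl)=[CH2:6])=[CH2:3].[N:1]#[N:7]`

`N#CC[C:5]1=[C:9](Cl)[CH2:6][N:1]=[N:7][CH2:3]1>>N#CC[C:5]([C:9](Cl)=[CH2:6])=[CH2:3].[N:1]#[N:7]`

Taken from left to right as drawn, the one reaction is a retro-Diels-Alder loss of dinitrogen from a 3,6-dihydropyridazine to a diene and so is the other.

The single change between the two structures is the group on C5: the trimethylsilyl member carries a trimethylsilyl group there, the cyanomethyl member a cyanomethyl group. On the left-hand side of each reaction stands one molecule, a six-membered ring that holds two adjacent nitrogen atoms. The ring runs through C5, C9, C6, N1, N7 and C3, with double bonds at C9-C5 and N7-N1. On the right-hand side stand two molecules: dinitrogen, made of N1 and N7, and an open-chain diene that holds the carbon atoms C3, C5, C9 and C6. In both reactions C6-N1 and C3-N7 are gone from the right-hand side, and the ring is open. C6-C9 rises to a double bond, as does C5-C3; C9-C5 drops to a single bond, and N7-N1 is a triple bond on the right-hand side. On the left-hand side the changed group sits on C5, an atom of the ring double bond and a direct neighbour of C3, which holds one of the two bonds that break. On the right-hand side it sits on the same atom, an inner carbon of the diene between C3 and C9. In the trimethylsilyl member silicon is the atom bound to C5; in the cyanomethyl member a methylene carbon is, and the cyano group stands on that methylene carbon.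

A difference of 1.0 kcal/mol or less is too close to call; above that, the lower reaction energy is the more negative or less positive one; the structures of reactants and products were optimised once, at B3LYP-D3(BJ)/def2-SVP, and both levels use them; both reaction energies are defined alike: the difference between the separate, relaxed molecules of the two sides, with the left-hand side subtracted; neither the kind of energy nor the medium changes: each number is an electronic reaction energy in the gas phase.

At B3LYP-D3(BJ)/def2-SVP the trimethylsilyl member shows a reaction energy of -27.6 kcal/mol, the cyanomethyl member one of -30.3 kcal/mol: the cyanomethyl member is lower in reaction energy by 2.7 kcal/mol.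

For the reaction energy at B3LYP-D3(BJ)/def2-TZVP the calculation returns -33.7 kcal/mol for the trimethylsilyl member and -36.2 kcal/mol for the cyanomethyl member, so that the cyanomethyl member lies 2.5 kcal/mol lower.

The cyanomethyl member's reaction energy less the trimethylsilyl member's equals the energy of an exchange on paper, in which the cyanomethyl member's reaction runs forwards and the trimethylsilyl member's backwards.

On going from B3LYP-D3(BJ)/def2-SVP to B3LYP-D3(BJ)/def2-TZVP the reaction energy of the trimethylsilyl member shifts by -6.1 kcal/mol, the one of the cyanomethyl member by -5.9 kcal/mol; the difference was -2.7 kcal/mol and becomes -2.5 kcal/mol: a change of 0.2 kcal/mol.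

From 253 reactions of this class 315 pairs were formed and counted: 0.3 kcal/mol is the median size of a difference's change, 6.1 kcal/mol that of a reaction energy's shift; in eight pairs out of ten the change is 0.7 kcal/mol or less; 240 pairs can be ranked at B3LYP-D3(BJ)/def2-SVP, and at B3LYP-D3(BJ)/def2-TZVP the ranking is unchanged in 224, reversed in none and lost, as too close, in 16; this pair is part of that count.

For one more pair from the class, take the difference at B3LYP-D3(BJ)/def2-TZVP to be its value at B3LYP-D3(BJ)/def2-SVP: within 0.7 kcal/mol of that value eight times out of ten; the lower member stays the lower in 224 of 240 pairs that can be ranked; single reaction energies are shifted at least twice as much, 6.1 kcal/mol against 0.3 kcal/mol in the median; whether either level is right in itself, these counts do not say.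

Held against that rule, this pair's difference changes by 0.2 kcal/mol, within the rule's 0.7 kcal/mol; at B3LYP-D3(BJ)/def2-SVP as at B3LYP-D3(BJ)/def2-TZVP, the lower reaction energy belongs to the cyanomethyl member.

How often such an estimate holds was counted on some computed cases of the class; for further cases it may hold less often.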